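What could the forecaster see? Only the drawn structures, the list of bonds that change, and the level and medium of the calculation. It saw no energy, no length and no bond order.

What do the structures say? The reactant is `[H]/N=[C:8](/N)[O:3][CH:9]=O`. C8 carries an imino nitrogen, an amino nitrogen and the oxygen O3. O3 is bonded to the formyl carbon C9, and C9 bears H9. The products are `[H]/N=[CH:8]/N` and `O=[C:9]=[O:3]`. Between these pictures C8-H9 forms, C9-H9 breaks and C8-O3 breaks. The four reacting atoms C8, O3, C9 and H9 make a ring of four at the transition state.

How high did the forecaster put the barrier? The forecaster reasoned that a hydrogen shared between two carbons in so small a ring would be costly. It reasoned further that the two nitrogens on C8 would feed their lone pairs into that carbon as the oxygen departs. That help was expected to bring the cost down from what a plain alkyl formate would need.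

What did it expect of the geometry? The forecaster pictured something like an ion pair bridged by the hydrogen, so that C8-O3 should be stretched while C8-H9 should still be long. The forecaster judged that the oxygen side would run in front while the hydrogen would sit roughly between the two carbons. From these two readings the forecaster concluded that the transition state would be central.

What does the saddle point look like? The calculation gives C8-H9 at 1.75 Å and C9-H9 at 1.23 Å and C8-O3 at 2.27 Å at the transition state.

How are bond orders and charges defined here? A note on the scheme: the charges are IAO charges and the bond orders are of Wiberg's kind, in the IAO basis, at B3LYP-D3(BJ)/def2-SVP on the data set's geometries.

How far has each bond come? For the bond to oxygen, C8-O3 has made 84% of its change in bond order at the transition state. For the two bonds to hydrogen, C9-H9 has made 27% of its change in bond order, and C8-H9 has made 18% of its change in bond order. Across all of them, the three forming and breaking bonds have made 43% of their change in bond order on average. The calculation also gives a synchronicity of 0.53 at the transition state.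

Where does the charge sit? The calculation gives a charge of 0.39 e on C8 at the transition state and a charge of -0.55 e on O3. The hydrogen carries a charge of -0.03 e on H9.

How are the energies counted? By this convention: barriers are counted from the reactant as the data set optimised it on its own; unless something else is named they are given in electronic energy, in the gas phase, at B3LYP-D3/TZVP. The energies are the RGD1 data set's own, at B3LYP-D3/TZVP; the set assigned the saddle point to this reaction with a trained classifier and reports no path followed from it at a DFT level; bond orders and charges are ours, at B3LYP-D3(BJ)/def2-SVP on the data set's geometries.

How high is the barrier? The calculation gives a barrier of 54.1 kcal/mol in electronic energy at B3LYP-D3/TZVP in the gas phase (above the reactant as the data set optimised it on its own).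

What does the step yield in energy? The calculation gives a reaction energy of -17.6 kcal/mol in electronic energy at B3LYP-D3/TZVP in the gas phase (between the molecules of the two sides, each as the data set optimised it on its own).

And the way back? The calculation gives a reverse barrier of 71.7 kcal/mol in electronic energy at B3LYP-D3/TZVP in the gas phase (above the separate products, each as the data set optimised it on its own).

What became of the guesses? On the barrier: the blind forecast of 50.0 kcal/mol for the barrier in electronic energy at B3LYP-D3/TZVP in the gas phase (above the reactant as the data set optimised it on its own) came out 4.1 kcal/mol too low.

On the new bond to hydrogen: the blind forecast of 1.45 Å for C8-H9 at the transition state came out 0.30 Å too short.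

On the bond to oxygen: the forecast of 1.90 Å for C8-O3 came out 0.37 Å too short.

On the look of the transition state: the blind forecast that the transition state would be central holds: this is a central transition state.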